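Take the drawn reaction, `C[C:2]1=[CH:5][C:9](=O)[C@@:6]1(C)c1ccco1>>C/[C:2]([CH:5]=[C:9]=O)=[C:6](/C)c1ccco1`, and start with the bonds. C9-C6 is the one bond that has to break. In the drawing, C9-C5 rises to a double bond, C2-C6 rises to a double bond, and C5-C2 drops to a single bond. As drawn, from left to right, this step is an electrocyclic ring opening of a cyclobutenone to a vinylketene.

What do you see on the reacting atoms? The reactant holds a four-membered ring. C6 carries a methyl group and a furan ring, C2 carries a methyl group, C5 carries a hydrogen, and C9 is the carbonyl carbon. That leaves you with some open questions. What happens to the breaking bond at the transition state? Do the other bonds change along with it? And what does the whole step cost?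

Begin with the length of the breaking bond. In the calculation you have C9-C6 measuring 1.59 Å at the reactant end of the path, and then C9-C6 measuring 2.15 Å at the transition state.

To go further, you need a scale for the bonds. The charges are IAO charges and the bond orders are of Wiberg's kind, in the IAO basis, at B3LYP-D3(BJ)/def2-SVP. How far has the breaking bond come? C9-C6 stands at 62% of its change in bond order at the transition state. And what about the bonds that the drawing changes in order? There you find C9-C5 with a bond order of 1.34, C2-C6 with a bond order of 1.22 and C5-C2 with a bond order of 1.40.

Do the bonds move in a single sweep, or in separate phases? Along the path the bonds change in one stage. Where does the saddle point lie between the two ends? The saddle point is late.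

Does charge shift across the breaking bond? C9 carries 0.37 e on C9 at the reactant end of the path, then 0.39 e on C9 at the transition state. On C6 the calculation has -0.03 e on C6 at the reactant end of the path, then -0.09 e on C6 at the transition state.

Now for the energies. The level is ωB97M-V/def2-TZVP//B3LYP-D3(BJ)/def2-SVP in the gas phase, the energies are given in electronic energy and a barrier is counted from the minimum at the reactant end of the path, unless something else is named. How high is the climb? The step has a barrier of 28.1 kcal/mol above the minimum at the reactant end of the path, in electronic energy at ωB97M-V/def2-TZVP//B3LYP-D3(BJ)/def2-SVP in the gas phase.

What does a continuum medium do to the climb? The barrier, counted from the minimum at the reactant end of the path, rises by 1.3 kcal/mol on the way from the gas phase into the SMD (solvation model based on density) continuum model of toluene, at B3LYP-D3(BJ)/def2-SVP, in electronic energy. For the second medium, the barrier, counted from the minimum at the reactant end of the path, rises by 2.3 kcal/mol on the way from the gas phase into the SMD (solvation model based on density) continuum model of acetonitrile, at B3LYP-D3(BJ)/def2-SVP, in electronic energy.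

Where does the step end? You arrive at a reaction energy that comes to 3.1 kcal/mol between the minima at the two ends of the path, in electronic energy at ωB97M-V/def2-TZVP//B3LYP-D3(BJ)/def2-SVP in the gas phase.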